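A forecaster working on this step could see the structures, the bonds that change, the level and the medium, and it could see no number from the calculation. The step is drawn as `[CH3:3][OH:6].FC(F)(F)Oc1cccc([CH:7]=[O:9])c1>>[CH2:3]=[O:6].FC(F)(F)Oc1cccc([CH2:7][OH:9])c1`. The step drawn here, read from left to right, is an uncatalysed transfer of two hydrogens from an alcohol to a carbonyl group. Partner A is `[CH3:3][OH:6]`, which bears C3, H3, O6 and H6, and partner B is `[O:9]=[CH:7]c1cccc(OC(F)(F)F)c1`, which bears C7 and O9. In partner A, C3 carries H3 and is joined to O6, which carries H6. In partner B, C7 is double-bonded to O9 and stands on a benzene ring, and a trifluoromethoxy group sits on that ring meta to C7. In the drawing, H3-C3 and O6-H6 break, while H3-C7 and H6-O9 form. C3-O6 rises to a double bond, and C7-O9 drops to a single bond. The benzene ring and the trifluoromethoxy group change no bond in the drawing.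

The forecaster pictured a single motion with H3 travelling as a hydride from C3 to C7 and H6 travelling as a proton from O6 to O9. It pictured C3, H3, C7, O9, H6 and O6 in one cyclic arrangement. The forecaster reasoned that the aldehyde would lose its conjugation with the ring when C7 became tetrahedral. It argued that the new carbonyl of formaldehyde would be a weak one in return. The forecaster concluded that the step should be endothermic, and that the transition state should therefore sit late and resemble the products. The forecaster reasoned that two strong bonds would break in the same motion with no metal or acid to polarise the carbonyl. It judged that the barrier would stand above those of ordinary polar steps. The hydride was expected to stand somewhat past the centre of its journey, with H3-C3 stretched. The forecaster assumed that the proton would move along a contact formed in advance, and that it would run ahead of the hydride. H6-O9 should therefore be short already at the transition state.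

Now the calculation. For what follows, unless something else is named, an energy here is an electronic energy at PBE0-D3(BJ)/def2-TZVP on geometries from B3LYP-D3(BJ)/def2-SVP in the gas phase, and a barrier is counted from the complex of the two partners. The path has a single stage. The step comes with an 8.0 kcal/mol reaction energy in electronic energy between the minima at the two ends of the path at PBE0-D3(BJ)/def2-TZVP//B3LYP-D3(BJ)/def2-SVP in the gas phase. The climb comes out as a barrier of 31.9 kcal/mol in electronic energy above the complex of the two partners at PBE0-D3(BJ)/def2-TZVP//B3LYP-D3(BJ)/def2-SVP in the gas phase. The blind forecast of 45.0 kcal/mol for the barrier in electronic energy above the complex of the two partners at PBE0-D3(BJ)/def2-TZVP//B3LYP-D3(BJ)/def2-SVP in the gas phase was 13.1 kcal/mol too high.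

The geometry of the saddle point comes next. The hydroxyl hydrogen H6 ends on O9, with H6-O9 at 0.97 Å at the product end of the path, and the optimised saddle point has H6-O9 at 1.15 Å at the transition state. On this bond, the forecast of 1.15 Å for H6-O9 was exactly right, which counts as a hit. The same hydrogen starts on O6, with O6-H6 at 0.97 Å at the reactant end of the path, and the saddle point has O6-H6 at 1.24 Å at the transition state. On the carbon side, H3 starts on C3, with H3-C3 at 1.11 Å at the reactant end of the path, and the computed saddle point has H3-C3 at 1.34 Å at the transition state. The forecast of 1.40 Å for H3-C3 was 0.06 Å too long, which counts as a hit. H3 ends on C7, with H3-C7 at 1.11 Å at the product end of the path, and the saddle point has H3-C7 at 1.36 Å at the transition state.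

The electrons are the next question. For the frontier orbitals, the gap from the HOMO of partner B to the LUMO of partner A at B3LYP-D3(BJ)/def2-SVP, 8.8 eV, is larger than the gap from the HOMO of partner A to the LUMO of partner B at B3LYP-D3(BJ)/def2-SVP, 5.0 eV. Charges are IAO charges and bond orders are Wiberg bond orders in the IAO basis, at B3LYP-D3(BJ)/def2-SVP. At the saddle point, partner A has given up 0.20 e of charge at the transition state, and partner B has taken up 0.20 e of charge at the transition state. On C3 the charges are -0.16 e on C3 at the reactant end of the path and 0.01 e on C3 at the transition state. On C7 they are 0.26 e on C7 at the reactant end of the path and 0.13 e on C7 at the transition state.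

How far have the bonds come? The bond order of H3-C7 at the transition state, 0.46, and that of H6-O9, 0.49, are about the same, and the bond order of O6-H6 at the transition state, 0.39, is smaller than that of H3-C3, 0.47. The two carbon-oxygen bonds carry a C3-O6 bond order of 1.36 at the transition state and a C7-O9 bond order of 1.28. H3-C3 has made 51% of its change in bond order, and H3-C7 has made 49% of its change in bond order. H3-C3 and H3-C7 are about equally far along at the transition state. H6-O9 has made 57% of its change in bond order at the transition state, and O6-H6 has made 56% of its change in bond order. H6-O9 and O6-H6 are about equally far along at the transition state. Across the whole change the computed structure has a synchronicity of 0.96 at the transition state, and on average the four forming and breaking bonds stand at 53% of their change in bond order at the transition state. The blind forecast that the transition state would be late does not hold: the saddle point is central.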